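The structure is `c1(nnc(o1)C1CCC1)-c1[c:11]([n:5](-[c:4]2ccc(c[cH:10]2)Cl)[c:2](-[c:8]2[cH:6]cc(c[c:7]2[Cl:9])Cl)[n:1]1)C`. At one end sits a cyclobutane ring, attached to a carbon of an oxadiazole ring. That ring holds two adjacent nitrogens and an oxygen flanked by its two carbons. Its other carbon joins an imidazole ring at the unlabelled carbon between C11 and N1. C11 carries a methyl group, and the imidazole ring runs on through N1, C2 and N5 back to C11. From C2, a single bond leads to C8 of a benzene ring that holds a further chlorine opposite C8. This bond, C8-C2, is the moving part. Behind energies and geometries stands the neural network potential OrbMol v2. Next to the axis, C6 bears a hydrogen, C7 bears a chlorine, N1 is bare and N5 bears an aryl ring. The ring attached through C4 also holds a chlorine opposite its point of attachment. No bond forms or breaks: this is a biaryl-type turn through the plane.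

The drawing leaves several questions open. How far do the two ring planes stand apart at each stop along the path? Which atoms of the benzene ring pass which atoms of the imidazole ring? How near do those atoms come, and does the ring on N5 stay still? How high does the barrier lie? The potential was fitted to ωB97M-V in def2-TZVPD.

The angle between the two ring planes goes from about 75° in the first minimum to 0° at the saddle point and to about 75° in the second minimum. At the transition state the torsion angle C7-C8-C2-N5 comes to 180°. At the saddle point C7 faces N1 and C6 faces N5. Where C7 passes N1, the nearest approach is Cl9···N1 at 2.87 Å. Where C6 passes N5, H6···C4 closes to 2.24 Å in the transition structure. Two readings follow the geometry around the axis itself. C8-C2 keeps the value 1.48 Å from start to end. The angle C6-C8-C2 passes from 120° in the first minimum to 121° at the saddle point and to 120° in the second minimum. N5-C4 turns as well on the way.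

The energies complete the walk. Gas-phase electronic energy is meant, counted from the first minimum. The path crosses a saddle point 6.9 kcal/mol above the start. The path started from a single starting conformer. The end minus the start comes to 0.0 kcal/mol, and the two count as level. Only this passage was computed, not the one that brings C7 past N5.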